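`CC(C)(C)OC[CH2:2][C:6](=O)[N:9]=[N+:7]=[N-:4]>>CC(C)(C)OC[CH2:2][N:9]=[C:6]=O.[N:7]#[N:4]`

`O=[C:6]([N:9]=[N+:7]=[N-:4])[CH2:2]COc1ccccc1>>[N:4]#[N:7].O=[C:6]=[N:9][CH2:2]COc1ccccc1`

The two reactions drawn here belong to one class: read from left to right, each is a Curtius rearrangement.

Same in both: a three-carbon chain ending in an acyl azide. C6 is the carbonyl carbon, bonded to its oxygen, to C2 and to N9. N9 is the azide nitrogen on C6, and N7 and N4 continue the azide in a row. C2 is a methylene carbon, and one unlabelled methylene carbon joins it to an ether oxygen.

The bond changes are the same for the tert-butoxy member and the phenoxy member. C2-N9 forms, C2-C6 breaks and N9-N7 breaks. C6-N9 rises to a double bond, and N7-N4 becomes the triple bond of dinitrogen.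

The one thing changed is the group on the ether oxygen. The tert-butoxy member carries a tert-butyl group there, a quaternary carbon with three methyl groups. The phenoxy member carries a benzene ring, bonded through one ring carbon. Either way, the tert-butoxy or phenoxy group hangs on the unlabelled methylene carbon, which is bonded to C2: next to a reacting atom, on a carbon that gains and loses no bond as drawn.

Each member gives two products: dinitrogen, made of N7 and N4, and an isocyanate in which N9 is bonded to C2 and C6, with the ether end intact.

Which barrier is the lower is said only for gaps over 1.0 kcal/mol; one set of geometries, from the gas phase, serves both media; either member's barrier starts from the reactant at its lowest located minimum; the kind of energy and the level stay the same throughout: electronic energy, at B3LYP-D3(BJ)/def2-SVP.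

The barriers in the gas phase are 36.1 kcal/mol for the tert-butoxy member and 35.6 kcal/mol for the phenoxy member; the gap, 0.5 kcal/mol, is too close to call.

In a conductor-like polarizable continuum model of acetonitrile the barrier is 34.8 kcal/mol for the tert-butoxy member and 35.9 kcal/mol for the phenoxy member; between the two lies a gap of 1.1 kcal/mol, the tert-butoxy member being the lower.

Between the gas phase and the conductor-like model of acetonitrile the two barriers move by -1.3 kcal/mol (the tert-butoxy member) and +0.3 kcal/mol (the phenoxy member); the gap between the two, counted as the phenoxy member's barrier less the tert-butoxy member's, changes from -0.5 kcal/mol to +1.1 kcal/mol, by 1.6 kcal/mol.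

Among 238 counted pairs that 183 reactions of the class form, the median size of a barrier's move is 1.4 kcal/mol, that of a gap's move 0.3 kcal/mol; 0.7 kcal/mol or less is the move of eight gaps in ten; where the gap is called in the gas phase, in 100 pairs, the order holds in the conductor-like model of acetonitrile in 85, turns in none and is too close to call in 15; this pair is one of those counted.

For a further pair of this class, the gap in the gas phase carries over to the conductor-like model of acetonitrile as it is, within 0.7 kcal/mol in eight cases of ten; the barriers themselves move at least twice as far: 1.4 kcal/mol in the median against 0.3 kcal/mol; these numbers are on the change of medium alone, not on how true the continuum model is.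

The gap of this pair moves by 1.6 kcal/mol, which lies beyond the 0.7 kcal/mol that covers eight cases of ten; the order of the two is too close to call in the gas phase and called in the conductor-like model of acetonitrile, with the tert-butoxy member the lower.

How often such an estimate holds was counted on some computed cases of the class; for further cases it may hold less often.

Outside that comparison, on the same geometries, the more reliable ωB97M-V/def2-TZVP gives gas-phase barriers of 27.6 kcal/mol for the tert-butoxy member and 27.1 kcal/mol for the phenoxy member.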